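In `O=C1CC[N+:5](=[CH2:6])[N-:4]1.c1coc([C:3]#[CH:7])c1>>O=C1CC[N:5]2[CH2:6][C:3](c3ccco3)=[CH:7][N:4]12`, the methylene carbon C6 is doubly bonded to N5, which carries the positive charge, and N5 is bonded to N4, which carries the negative charge and sits next to the ring carbonyl. The other reactant bears the furan ring on C3 of its triple bond, and the terminal carbon C7 carries a hydrogen. Two bonds form, C6-C3 and N4-C7, and C6-N5 drops to a single bond. C3-C7 is drawn as a double bond in the product.

The step drawn here, read from left to right, is a 1,3-dipolar cycloaddition of an azomethine imine to an alkyne.

The forecaster reasoned that the carbonyl next to N4 would delocalise the nitrogen lone pair and leave the dipole stable. It reasoned that the furan ring should push density into the alkyne and lower the barrier. It thought that bending the linear triple bond would cost energy. The forecaster judged that these effects would balance. For the energy of the whole step, the forecaster argued that two pi bonds would be traded for two new sigma bonds. It reasoned that a charge-separated dipole would be neutralised, and it concluded that the step should run strongly downhill.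

What follows is electronic energy at ωB97M-V/def2-TZVP on geometries from B3LYP-D3(BJ)/def2-SVP in the gas phase, with each barrier counted from the separated molecules, wherever nothing else is named. For the saddle point of this step, the calculation arrives at a 7.1 kcal/mol barrier in electronic energy above the separated molecules at ωB97M-V/def2-TZVP//B3LYP-D3(BJ)/def2-SVP in the gas phase. The blind forecast of 16.0 kcal/mol for the barrier in electronic energy above the separated molecules at ωB97M-V/def2-TZVP//B3LYP-D3(BJ)/def2-SVP in the gas phase turned out 8.9 kcal/mol too high.

The first correction leads to an 8.4 kcal/mol barrier in electronic energy with zero-point energy above the separated molecules at ωB97M-V/def2-TZVP//B3LYP-D3(BJ)/def2-SVP in the gas phase. The enthalpy of activation is the heat content of the saddle point minus that of the starting molecules at constant pressure, with thermal motion counted in. For this quantity the calculation has a 7.9 kcal/mol barrier in enthalpy above the separated molecules at ωB97M-V/def2-TZVP//B3LYP-D3(BJ)/def2-SVP in the gas phase. Free energy comes next, with a 21.6 kcal/mol barrier in free energy (harmonic, 1 atm) above the separated molecules at ωB97M-V/def2-TZVP//B3LYP-D3(BJ)/def2-SVP in the gas phase. Treating the low modes after Grimme leads to a 22.1 kcal/mol barrier in free energy (low modes after Grimme, 1 atm) above the separated molecules at ωB97M-V/def2-TZVP//B3LYP-D3(BJ)/def2-SVP in the gas phase. The change of standard state appears in a 19.7 kcal/mol barrier in free energy (harmonic, 1 M) above the separated molecules at ωB97M-V/def2-TZVP//B3LYP-D3(BJ)/def2-SVP in the gas phase and in a 20.2 kcal/mol barrier in free energy (low modes after Grimme, 1 M) above the separated molecules at ωB97M-V/def2-TZVP//B3LYP-D3(BJ)/def2-SVP in the gas phase.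

The count can also begin at the minimum where the two partners lie together. From that complex the calculation finds a 14.6 kcal/mol barrier in electronic energy above the complex of the two partners at ωB97M-V/def2-TZVP//B3LYP-D3(BJ)/def2-SVP in the gas phase. The same starting point, with the low modes after Grimme, carries a 16.4 kcal/mol barrier in free energy (low modes after Grimme, 1 atm) above the complex of the two partners at ωB97M-V/def2-TZVP//B3LYP-D3(BJ)/def2-SVP in the gas phase. Counted from the complex of the two partners the barrier in electronic energy at B3LYP-D3(BJ)/def2-SVP in the gas phase is 9.5 kcal/mol higher than counted from the separated molecules. Keep basis-set superposition in mind: with a double-zeta basis, partners that sit close use each other's basis functions, so the complex and the saddle point both come out a few kcal/mol too low relative to the separated molecules.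

The path ends with a -53.3 kcal/mol reaction energy in electronic energy between the minima at the two ends of the path at ωB97M-V/def2-TZVP//B3LYP-D3(BJ)/def2-SVP in the gas phase. The geometry calculation has a -54.1 kcal/mol reaction energy in electronic energy between the minima at the two ends of the path at B3LYP-D3(BJ)/def2-SVP in the gas phase. The step carries a -62.0 kcal/mol reaction energy in electronic energy between the separate, relaxed molecules of the two sides at ωB97M-V/def2-TZVP//B3LYP-D3(BJ)/def2-SVP in the gas phase. The blind forecast of -52.0 kcal/mol for the reaction energy in electronic energy between the separate, relaxed molecules of the two sides at ωB97M-V/def2-TZVP//B3LYP-D3(BJ)/def2-SVP in the gas phase turned out 10.0 kcal/mol too high.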